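On seeing the structures, the forecaster thought of a chain of three nitrogens closing onto an alkyne. You can read the same things off the drawing, so let us name the players first: partner A is `C/[N:2]=[N+:8](\C)[N-:9]C`, which bears N2, N8 and N9, and partner B is `[CH:3]#[CH:5]`, which bears C3 and C5. Each of the three nitrogens carries a methyl group. N8 has the formal positive charge and N9 the formal negative charge. Two bonds must form, N2-C3 and N9-C5, and a ring of five atoms closes.

What height of barrier should you look for? The forecaster reasoned that a chain this rich in nitrogen would be poorly stabilised by delocalisation, which is probably mistaken, as the chain is delocalised like an allyl anion. On the forecaster's premise, the chain's frontier orbitals should lie high and close to those of a simple alkyne, and that should keep the barrier down.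

And what about the two forming bonds? The forecaster judged that the ring closure would release energy, so the transition state should come early with long forming bonds. The forecaster reasoned that a symmetric alkyne and a methyl group on each terminus would keep the two lengths close. The forecaster mistakenly took the formal negative charge to make N9 the more nucleophilic terminus, though resonance spreads that charge over both ends, and on that premise expected N9-C5 to be a little shorter than N2-C3.

Now open the calculation. From here on, what follows is electronic energy at B3LYP-D3(BJ)/def2-TZVP on geometries from B3LYP-D3(BJ)/def2-SVP in the gas phase wherever nothing else is named, with each barrier counted from the complex of the two partners. Take the energy account first, and keep your eye on each term. The 18.0 kcal/mol of electronic energy to distort partner A, the 9.8 kcal/mol of electronic energy to distort partner B and the electronic interaction energy of -13.2 kcal/mol between them add up to the barrier of 14.6 kcal/mol in electronic energy above the separated molecules at B3LYP-D3(BJ)/def2-SVP in the gas phase. Which partner is bent at the greater cost? The electronic distortion energy of partner B at B3LYP-D3(BJ)/def2-SVP in the gas phase, 9.8 kcal/mol, is smaller than that of partner A, 18.0 kcal/mol. Now for the number you have been waiting for: the calculation arrives at a barrier of 21.5 kcal/mol in electronic energy above the complex of the two partners at B3LYP-D3(BJ)/def2-TZVP//B3LYP-D3(BJ)/def2-SVP in the gas phase. The blind forecast of 13.0 kcal/mol for the barrier in electronic energy above the complex of the two partners at B3LYP-D3(BJ)/def2-TZVP//B3LYP-D3(BJ)/def2-SVP in the gas phase lies 8.5 kcal/mol under the calculated value. And where does the path end? Next comes a reaction energy of -37.1 kcal/mol in electronic energy between the minima at the two ends of the path at B3LYP-D3(BJ)/def2-TZVP//B3LYP-D3(BJ)/def2-SVP in the gas phase.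

Let us go back to the saddle point itself. What do you see there? The structure carries a single imaginary frequency of 458i cm-1. Its geometry has N2-C3 at 2.10 Å at the transition state. The forecast of 2.25 Å for N2-C3 is 0.15 Å longer than the calculated value and counts as a hit. The other forming bond comes in with N9-C5 at 2.20 Å. The forecast of 2.20 Å for N9-C5 is exactly the calculated value and counts as a hit. But the guess that N9-C5 would be shorter than N2-C3 does not hold. For scale, turn to the finished ring, which has N2-C3 at 1.40 Å at the product end of the path and N9-C5 at 1.45 Å.

Lengths are one measure, and bond orders are another. Charges are IAO charges and bond orders are Wiberg bond orders in the IAO basis, at B3LYP-D3(BJ)/def2-SVP. At the saddle point you read N2-C3 with a bond order of 0.37 at the transition state, N9-C5 with a bond order of 0.33 and C3-C5 with a bond order of 2.54. The bond order of N2-C3 at the transition state, 0.37, and that of N9-C5, 0.33, are about the same. Along the nitrogen chain you find N2-N8 with a bond order of 1.28 at the transition state and N8-N9 with a bond order of 1.32.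

What do those orders mean for progress along the path? N2-C3 has made 33% of its change in bond order, and N9-C5 has made 32% of its change in bond order. On average the two forming bonds stand at 33% of their change in bond order. At the transition state, N2-C3 and N9-C5 are about equally far along, and the calculation assigns a synchronicity of 0.99 at the transition state. Does anything interrupt the path between the two ends? The path has a single stage. So what kind of transition state do you have in front of you? The blind forecast that the transition state would be early holds: this is an early transition state.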